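Question: what barrier and what transition state belong to the following step?

The drawn structures are `CC(c1csc(n1)-c1n[nH:7][c:1](n1NC(=O)c1ccc(cc1)C)=[S:4])C.[OH2:9]>>c1(C(C)C)csc(n1)-c1n(NC(=O)c2ccc(cc2)C)[c:1]([SH:4])[n:7]n1.[OH2:9]`. The central ring of the substrate has five members; it carries an acylamino group on one ring nitrogen and a thiazolyl group on the neighbouring ring carbon. On the left, N7 bears H7, C1 carries S4 by a double bond, and the water holds H9 on O9. On the right, S4 bears the former H9, N7 bears no hydrogen, and the former H7 sits on O9. S4-H9 and H7-O9 form; N7-H7 and H9-O9 break. The C1-S4 double bond falls to a single bond. In kind, the step is a proton shift from a nitrogen to the sulfur of the thiocarbonyl group beside it, with water carrying the proton.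

The forecaster was shown the drawings, the changing bonds, the method and the questions, and no number. The forecaster reasoned that the two transfers should be concerted but uneven. The forecaster judged that moving to the thiol would swap a strong bond from nitrogen to hydrogen for a weak bond from sulfur to hydrogen, so the step should be uphill. The forecaster thought the acylamino group and the thiazolyl substituent would make N7-H7 somewhat more acidic, which should help a little. The forecaster argued that in the gas phase the transition state must stay fairly neutral. It reasoned that water should make the barrier of the direct shift smaller. It expected a loss of zero-point energy in the two stretching modes to reduce the barrier further. For the geometry, the forecaster reasoned that oxygen would be the better proton acceptor partner. It argued that an uphill step would have a late character. It expected H7 to stand past the midpoint, nearer to O9 than to N7.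

Now the calculation. The source of both energies and geometries is a neural network potential, OrbMol v2. The potential aims to copy ωB97M-V/def2-TZVPD. A small network taught on like steps at the potential's target DFT level adjusted the electronic energies and left the geometries unchanged. Numbers mean gas-phase free energy (298 K, 1 atm, low modes after Grimme), measured from the complex of both partners.

The step has a 17.1 kcal/mol barrier. The blind forecast of 22.0 kcal/mol for the barrier lies 4.9 kcal/mol over the calculated value. Next comes an energy of reaction of 8.3 kcal/mol from one end of the path to the other, with the products together as one complex. Just one starting arrangement and conformer of the partners was followed.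

Now to H9, the hydrogen that the water gives up. Its bond to O9 shows H9-O9 of length 0.98 Å at the reactant end and an H9-O9 distance of 1.19 Å at the saddle. Its bond to S4 shows S4-H9 measuring 1.68 Å at the saddle and an S4-H9 distance of 1.35 Å at the path's product end. Wiberg bond orders were taken from GFN2-xTB. H9 carries an H9-O9 bond order of 0.51 at the saddle and an S4-H9 bond order of 0.38. The thiocarbonyl group has a C1-S4 bond order of 1.21. H7 carries an N7-H7 bond order of 0.26 and an H7-O9 bond order of 0.61.

The nitrogen side of H7 shows an N7-H7 distance of 1.02 Å in the path's first minimum and an N7-H7 distance of 1.43 Å in the transition structure. The forecast of 1.33 Å for N7-H7 is 0.10 Å shorter than the calculated value. The oxygen side shows an H7-O9 length of 0.98 Å at the product end and an H7-O9 distance of 1.10 Å at the saddle. The guess of 1.19 Å for H7-O9 is 0.09 Å longer than the calculated value. The correction enters the electronic energy only, and the thermal terms are the potential's own.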